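Two bonds have to be made in `Br[C:1]#[N+:7][O-:9].CCS(=O)(=O)[C:4]#[N:6]>>CCS(=O)(=O)[c:4]1[o:9][n:7][c:1](Br)[n:6]1`: C1-N6 and O9-C4. No atoms part company: every pair joined on the left stays joined on the right. C1-N7 and N6-C4 are drawn triple on the left and sit inside a ring on the right.

Look at the two partners. In `Br[C:1]#[N+:7][O-:9]`, C1 carries the bromine and is joined by a triple bond to N7, which carries O9; N7 has the formal plus charge and O9 the formal minus charge. In `CCS(=O)(=O)[C:4]#[N:6]`, C4 carries the ethylsulfonyl group and is joined by a triple bond to N6. The sulfur of that group carries two oxygens and an ethyl chain. The new bonds tie the ends of the chain C1, N7, O9 to the two atoms of the cyano group.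

The product `CCS(=O)(=O)[c:4]1[n:6][c:1](Br)[n:7][o:9]1` has a five-membered ring. The bromine stays on C1 and the sulfonyl group stays on C4, with O9 and N6 both bonded to C4, and N7 and N6 both bonded to C1. The step drawn here, read from left to right, is a 1,3-dipolar cycloaddition of a nitrile oxide to a nitrile.

Now for the energies and the bond lengths along the way. Throughout, energies are given in electronic energy at B3LYP-D3(BJ)/def2-SVP in the gas phase, unless something else is named, and a barrier is counted from the complex of the two partners. In what comes next, by bond order is meant the Wiberg bond order in the IAO basis. The path runs in one stage.

The two bonds to watch are C1-N6 and O9-C4. 2% into the stretch of the path in which the bonds change, the electronic energy at B3LYP-D3(BJ)/def2-SVP in the gas phase stands at 8.1 kcal/mol above the complex of the two partners; C1-N6 is 2.43 Å long (bond order 0.07), O9-C4 is 2.48 Å long (0.07).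

Where does the transition state lie? The transition state comes at 30% of the stretch of the path in which the bonds change.

What do C1-N6 and O9-C4 look like there? 30% into the stretch of the path in which the bonds change, the electronic energy at B3LYP-D3(BJ)/def2-SVP in the gas phase stands at 12.9 kcal/mol above the complex of the two partners; C1-N6 is 2.09 Å long (bond order 0.28), O9-C4 is 2.21 Å long (0.22).

How high is that transition state? The calculation gives a barrier of 12.9 kcal/mol in electronic energy above the complex of the two partners at B3LYP-D3(BJ)/def2-SVP in the gas phase. Beside it stands a barrier of 15.6 kcal/mol in electronic energy above the complex of the two partners at ωB97M-V/def2-TZVP//B3LYP-D3(BJ)/def2-SVP in the gas phase.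

How far have the bond changes come at that point? Judged by how far the bond changes have come at the transition state, 21% on average (under 40% early, over 60% late), the transition state is early; the per cent of the stretch says where it lies on the way, which is another measure.

C1-N6 and O9-C4 are worth one more look on the other side of the barrier. 97% into the stretch of the path in which the bonds change, the electronic energy at B3LYP-D3(BJ)/def2-SVP in the gas phase stands at 40.3 kcal/mol below the complex of the two partners; C1-N6 is 1.41 Å long (bond order 1.18), O9-C4 is 1.47 Å long (1.03). The point at 97% of that stretch is not the path's end: its energy stands 12.0 kcal/mol above the minimum at the product end of the path. Over the whole path the calculation finds a reaction energy of -52.3 kcal/mol in electronic energy between the minima at the two ends of the path at B3LYP-D3(BJ)/def2-SVP in the gas phase.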